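The groups next to the metal open the reading of this step: `[Rh+2:4]<-1<-2<-3<-4(<-[c]5([c]4(C)[c-]3(C)[c]1([c]52C)C)C)(<-[n:6]1c(-c2cn[nH][cH:1]2)nc2c(COC2(C)C)c1Oc1n[nH]c2ccccc12)[O:3]C(=[O:5])C(C)(C)C>>[Rh+2:4]<-1<-2<-3<-4<-5(<-[c]6([c]1(C)[c]4([c]2(C)[c-]63C)C)C)(<-[O:3]=C([OH:5])C(C)(C)C)[c:1]1c(cn[nH]1)-c1[n:6]5c(c2c(C(C)(C)OC2)n1)Oc1n[nH]c2ccccc12`. In the starting complex Rh4 bears pentamethylcyclopentadienyl and pivalate. The remaining neighbour is N6, a nitrogen of a pyrimidine ring. That ring is fused to an oxygen-containing ring with a gem-dimethyl carbon, and it carries an indazolyl ether on one carbon beside N6 and a pyrazole on the other. C1 of that pyrazole holds H1. The pivalate reaches the metal through O3, and O5 is its other oxygen. The source of the structures and energies is OrbMol v2, which is a neural network potential. As drawn, Rh4-C1 and H1-O5 form, and C1-H1 breaks. The end form holds a metallacycle running from Rh4 through C1 to N6, and the acid formed stays attached to the metal through O3. In kind, the step is a metalation of an aromatic carbon by rhodium, with the proton passed to a bound carboxylate. The drawing leaves the path itself open. How far has the new metal-carbon contact come at the transition state? Is H1 shared between C1 and O5 there, and does the carboxylate keep its hold on the metal throughout? What does the passage cost?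

The shape is read point by point, beginning with the forming bond. Rh4-C1 passes from 2.70 Å before the step to 2.25 Å in the transition structure and to 2.03 Å after the step. The hydrogen comes next. Before the step C1-H1 is 1.08 Å, at the saddle point 1.33 Å; H1-O5 is 1.31 Å at the saddle point and 0.98 Å after the step. The angle C1-H1-O5 measures 168° at the saddle point. The metal's hold on the carboxylate completes the picture. At the saddle point Rh4-O3 reads 2.09 Å; it is 2.06 Å before the step and 2.18 Å after the step, and at the saddle point the angle O3-Rh4-C1 comes to 98°.

OrbMol v2 approximates ωB97M-V/def2-TZVPD; a small network taught at this level on similar steps corrected its electronic energies. The whole carries one positive charge in all, and no counterion was included. The start is the form with one arm of the carboxylate free, and the cost of reaching it from the chelate is not counted. Gas-phase electronic energy is meant, counted from the starting minimum. The path makes a climb of 8.6 kcal/mol to the saddle point. The barrier belongs to a single initial conformer. The second minimum sits 6.3 kcal/mol below the first. The electronic energies contain no zero-point energy, while a hydrogen moves in this step. Just this one step of the cycle was calculated.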